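What do these two molecules become in this step, and what number should I attach to it?

Begin with the groups on the reacting atoms in the reaction as drawn: `C[C:5](Cl)=[C:3]=O.CC(C)[CH:4]=[C:2]=O>>CC(C)[C@@H:4]1[C:3](=O)[C@@:5](C)(Cl)[C:2]1=O`.

As drawn, from left to right, this step is a [2+2] cycloaddition of two ketenes to a cyclobutane-1,3-dione.

On the left stands `C[C:5](Cl)=[C:3]=O`, whose C5 carries a methyl group and a chlorine atom and is double-bonded to C3, the carbonyl carbon of this ketene. Beside it stands `CC(C)[CH:4]=[C:2]=O`, whose C4 carries an isopropyl group and one hydrogen and is double-bonded to C2, the carbonyl carbon of this molecule.

The right-hand side holds a single molecule, `CC(C)[C@H]1C(=O)[C@](C)(Cl)C1=O`, built on a four-membered carbon ring.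

Two new bonds close that ring, each joining one ketene to the other: C5-C2 forms between the chlorine-bearing carbon and the carbonyl carbon of the isopropyl ketene, and C3-C4 forms between the carbonyl carbon of the chlorinated ketene and the isopropyl-bearing carbon. C5-C3 drops to a single bond, and C4-C2 drops to a single bond. No pair of bonded atoms comes apart. Round the ring the atoms run C4, C3, C5, C2, so the carbonyl carbons C3 and C2 alternate with C4 and C5. In the product, C4 and C5 are both drawn as stereocentres, each with a specified configuration.

The class is one in which two molecules become one; geometries, harmonic frequencies and energies are all computed at B3LYP-D3(BJ)/def2-SVP in the gas phase; both reaction energies are differences between the separate, relaxed molecules of the two sides, product side less reactant side. A correction of +3.2 kcal/mol leads from this step's reaction energy of -36.1 kcal/mol in electronic energy to -32.9 kcal/mol with zero-point energy. Every vibration keeps some energy even at absolute zero, its zero-point energy; two molecules end as one, so free motion has turned into further vibrations, and the product side holds more zero-point energy. Whatever the class, over 22,029 computed steps in which two molecules become one, the largest with 28 non-hydrogen atoms, the median correction is +4.5 kcal/mol, four in five from +3.4 kcal/mol to +5.6 kcal/mol; for a step whose class is not counted, that gives: electronic reaction energy plus 4.5 kcal/mol, margin 1.1 kcal/mol. That count is mostly of cycloadditions, though, and a whole class of any kind can lie outside its margin. Within the class, over 52 counted steps, the correction has its median at +3.4 kcal/mol; +3.2 kcal/mol to +3.7 kcal/mol holds four of five; the step told here stands at the lower end of that range. The reaction energy with zero-point energy of a further step of this class is estimated by its electronic reaction energy plus 3.4 kcal/mol, the margin being 0.3 kcal/mol (how far that range reaches from its median); such a margin covers the correction alone and says nothing of how accurate either reaction energy is. The coarser rule, worked on this step, gives -31.6 kcal/mol where the calculation has -32.9 kcal/mol: 1.3 kcal/mol apart, outside the coarser rule's margin of 1.1 kcal/mol. With the class known, -36.1 kcal/mol plus 3.4 kcal/mol comes to -32.7 kcal/mol, which leaves 0.2 kcal/mol to the computed -32.9 kcal/mol, inside the class's margin of 0.3 kcal/mol; here the class's rule comes nearer.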